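Let us begin with what the forecaster could see. The forecaster could see the structures, the bonds that change, the level and the medium. It could see no number of the calculation.

On the board goes the reaction as drawn: `c12cc(ccc2n[c:6]([Cl:1])c(c1)/C=[N+](\[O-])c1ccccc1)C.c1cc[c:4]([O-:8])cc1>>c1c[c:4](ccc1)[O:8][c:6]1c(/C=[N+](/c2ccccc2)[O-])cc2c(n1)ccc(c2)C.[Cl-:1]`. In kind, the step is an attack of an anionic nucleophile on a halogen-bearing aromatic carbon. In the substrate, C6 bears Cl1 and is bonded to the ring nitrogen, and the next ring carbon carries the nitrone group. In the phenoxide, O8 bears the negative charge and is bonded to C4. As drawn, C6-O8 forms and C6-Cl1 breaks.

What can we make of that from the drawing alone? The forecaster reasoned that the ring nitrogen would take up the negative charge during attack, and that the neighbouring nitrone group would spread it further. It thought the phenoxide a fairly weak nucleophile, and it argued that the contacts between the two partners would be partly lost at the transition state. The forecaster judged that the spread charge and the assisted loss of chloride would offset that cost. The forecaster pictured a tetrahedral carbon at the transition state, with the carbon-oxygen bond largely formed and the carbon-chlorine bond stretched. It guessed one figure for the barrier and one for each of the two bonds.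

Now we turn to the calculation. Both energies and geometries were taken from a neural network potential, OrbMol v2. For the energies on our board, the measure is gas-phase electronic energy, from the complex of both partners, except where stated.

How high is this step? The calculation shows a barrier of 17.9 kcal/mol. The blind guess of 13.0 kcal/mol for the barrier lay 4.9 kcal/mol too low. Setting the two sides of the equation against each other, we write down a reaction energy that comes to -24.5 kcal/mol between the minima at either end, where the products stay together as one complex. The path was followed from a single initial conformer.

Next we look at the two bonds themselves. Bond orders (Wiberg) and charges were taken from GFN2-xTB.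

We begin with the bond that forms. On the product side we find a C6-O8 separation of 1.35 Å in the path's last minimum. The saddle point has C6-O8 measuring 1.82 Å in the transition state. The guess of 1.86 Å for C6-O8 came out 0.04 Å too long. That same picture carries C6-O8 with a bond order of 0.47 and C4-O8 with a bond order of 1.18.

Now let us take the bond that breaks. Its entry on our board is C6-Cl1 with a bond order of 0.86. On the reactant side we find C6-Cl1 at 1.75 Å at the start of the path. At the saddle point the same bond has C6-Cl1 measuring 1.82 Å at the saddle. The guess of 2.02 Å for C6-Cl1 came out 0.20 Å too long. The potential imitates ωB97M-V/def2-TZVPD. A shift fitted to DFT on steps of this kind lowered the energy of the saddle point by three tenths of a kcal/mol.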